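Which of the two paths from `CC=C=O` and `O=Cc1cc(F)cc(F)c1`, the one to the trans lactone or the one to the cis lactone, has the lower barrier, and how do their transition states differ?

The answer starts from the groups on the reacting atoms. In `C[CH:4]=[C:8]=O` the terminal carbon C4 carries a methyl group and a hydrogen, and the central carbon C8 is bound to C4 and to an oxygen atom, with no further group. In `Fc1cc(F)cc([CH:7]=[O:5])c1` the carbon C7 carries a hydrogen and a phenyl ring with two fluorine atoms, and O5 is doubly bound to C7. Two bonds form, C4-C7 and C8-O5. C4-C8 and C7-O5 each drop to a single bond. Each product is a lactone with a four-membered ring. Those four atoms are C4, C7, O5 and C8, with the methyl group on C4 and the aryl group on C7.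

The list of changing bonds is the same on both paths, and the paths part only by the arrangement of these two groups. In the trans lactone `C[C@H]1C(=O)O[C@@H]1c1cc(F)cc(F)c1`, reached by `C[CH:4]=[C:8]=O.Fc1cc(F)cc([CH:7]=[O:5])c1>>C[C@H:4]1[C:8](=O)[O:5][C@@H:7]1c1cc(F)cc(F)c1`, the methyl and aryl groups stand on opposite sides of the ring. In the cis lactone `C[C@H]1C(=O)O[C@H]1c1cc(F)cc(F)c1`, reached by `C[CH:4]=[C:8]=O.Fc1cc(F)cc([CH:7]=[O:5])c1>>C[C@H:4]1[C:8](=O)[O:5][C@H:7]1c1cc(F)cc(F)c1`, they stand on the same side.

What should one expect from the structures alone? The forecaster pictured a crossed approach in which O5 would reach C8 while C4 would lean over toward C7. It reasoned that the methyl group would point outward on the approach leading to the cis lactone. The forecaster argued that the trans lactone would need the methyl group in the inner region of that approach, close to the hydrogen on C7 and the lone pairs of O5. The forecaster expected that the cis lactone path would have the lower barrier, and it guessed a figure for the gap.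

Energies are given in electronic energy at ωB97M-V/def2-TZVP//B3LYP-D3(BJ)/def2-SVP in the gas phase, unless something else is named, and a barrier is counted from the separated molecules. The blind forecast that the cis lactone path would have the lower barrier does not hold: the barrier in electronic energy above the separated molecules at ωB97M-V/def2-TZVP//B3LYP-D3(BJ)/def2-SVP in the gas phase on the cis lactone path, 24.3 kcal/mol, is higher than that on the trans lactone path, 22.7 kcal/mol. As for the size of the gap, the blind forecast of 1.5 kcal/mol for the gap by which the cis lactone path would lie below the other, both barriers taken in electronic energy above the separated molecules at ωB97M-V/def2-TZVP//B3LYP-D3(BJ)/def2-SVP in the gas phase, came out 3.1 kcal/mol too large.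

Stated for the pair as a whole, the trans lactone path is favoured over the cis lactone path, of the paths computed, and the barrier in electronic energy above the separated molecules at ωB97M-V/def2-TZVP//B3LYP-D3(BJ)/def2-SVP in the gas phase of the trans lactone path lies 1.6 kcal/mol below that of the cis lactone path. A second comparison of the barriers reads the same pair with the energies of the geometry optimisation: the barrier in electronic energy above the separated molecules at B3LYP-D3(BJ)/def2-SVP in the gas phase on the trans lactone path, 16.1 kcal/mol, is lower than that on the cis lactone path, 18.8 kcal/mol. For the lactones themselves, the reaction energy in electronic energy between the separate, relaxed molecules of the two sides at ωB97M-V/def2-TZVP//B3LYP-D3(BJ)/def2-SVP in the gas phase on the cis lactone path, -32.5 kcal/mol, and that on the trans lactone path, -32.4 kcal/mol, are about the same.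

The question left is what distinguishes the two transition states, and it turns on the forming bonds C4-C7 and C8-O5. By bond order is meant the Wiberg bond order in the IAO basis, at B3LYP-D3(BJ)/def2-SVP. The trans lactone path shows lengths of 2.55 Å for C4-C7 and 1.64 Å for C8-O5 at the transition state of the trans lactone path. Of these two bonds, at the transition state of the trans lactone path, C4-C7 is less advanced than C8-O5. On that same path, on average the two forming bonds stand at 40% of their change in bond order at the transition state of the trans lactone path, alongside a synchronicity of 0.64 at the transition state of the trans lactone path.

The cis lactone path comes to lengths of 2.44 Å for C4-C7 and 1.72 Å for C8-O5 at the transition state of the cis lactone path. Between those two bonds, at the transition state of the cis lactone path, C8-O5 is further along than C4-C7. For the progress of the bonds on this path, on average the two forming bonds stand at 36% of their change in bond order at the transition state of the cis lactone path, alongside a synchronicity of 0.70 at the transition state of the cis lactone path.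

Now the two side by side, one question at a time. On the position along the path, the transition state is early in both paths. On the mean progress, the mean share of their change in bond order that the two forming bonds have made at the transition state of the cis lactone path, 36%, and that at the transition state of the trans lactone path, 40%, are about the same. On the balance between the bonds, the synchronicity at the transition state of the trans lactone path, 0.64, is smaller than that at the transition state of the cis lactone path, 0.70. The two distances remain. C4-C7 at the transition state of the trans lactone path, 2.55 Å, is longer than that bond at the transition state of the cis lactone path, 2.44 Å. C8-O5 at the transition state of the trans lactone path, 1.64 Å, is shorter than that bond at the transition state of the cis lactone path, 1.72 Å.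

Does the C8-O5 distance at the transition state go along with the barrier in this pair?

In this pair the lower barrier in electronic energy above the separated molecules at ωB97M-V/def2-TZVP//B3LYP-D3(BJ)/def2-SVP in the gas phase goes with the shorter C8-O5 distance at the transition state.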